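The bonds to make and break, by label, read off `C/[N:6]=[CH:3]/[N:2]1C[CH2:9]1>>C[N:6]1[CH:3]=[N:2]C[CH2:9]1`: C9-N6 forms and C9-N2 breaks. In this step, as in every member of its class, a carbon-nitrogen bond forms, a carbon-nitrogen bond breaks, a carbon-nitrogen single bond becomes a double bond and a carbon-nitrogen double bond becomes a single bond; the members are steps that start from one molecule, all from two public data sets and recomputed here. For the class it counts which bonds change and which of them share an atom, nothing else in the molecule; no member has more than 9 non-hydrogen atoms.

Start with the reactant, a neutral molecule with a three-membered ring made of N2, C9 and one unlabelled methylene carbon. N2 carries no hydrogen, and its third bond leaves the ring for C3. C3 is a carbon with one hydrogen, single-bonded to N2 and double-bonded to N6. N6 carries a methyl group beyond that double bond and has no hydrogen. C9 is a methylene end with two hydrogens, joined to N2 and to the other ring carbon. Along with the new bond at C9, C3-N2 rises to a double bond and N6-C3 drops to a single bond. At the saddle point the reacting atoms C9, N2, C3 and N6 form a ring of four atoms. The product, `C[N:6]1[CH:3]=[N:2]C[CH2:9]1`, has a five-membered ring in place of the three-membered one, running through N6, C3, N2, the unlabelled methylene and C9. N6 now bears three single bonds, to the methyl carbon, C3 and C9.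

Both barriers are electronic energies in the gas phase, counted from the minimum at the reactant end of the path, on geometries from B3LYP-D3(BJ)/def2-SVP. Between M06-2X/def2-TZVP and ωB97M-V/def2-TZVP this step's barrier moves by -3.9 kcal/mol: from 54.5 kcal/mol to 50.6 kcal/mol. In its class, 83 steps computed alike, the same change comes to -1.7 kcal/mol in the median and to between -2.7 kcal/mol and -1.2 kcal/mol in eight of ten: this step lies under the lower end of that span. The barrier at ωB97M-V/def2-TZVP of a next step computed alike is estimated by its barrier at M06-2X/def2-TZVP with the class's median added, give or take 1.0 kcal/mol: eight of ten or more of the counted steps lay inside. Two distances for this step: 3.9 kcal/mol between its barriers at M06-2X/def2-TZVP and at ωB97M-V/def2-TZVP as they stand, 2.2 kcal/mol once the median is added (52.8 kcal/mol): the latter is outside the allowance. This step belongs to the 83 steps counted.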